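`C/[N+:1]([CH2-:3])=[CH:8]/[C:9](C)=O.CC[C:4]#[C:6]C>>CC[C:4]1=[C:6](C)[CH2:3][N:1](C)[C@H:8]1[C:9](C)=O`

`C/[N+:1]([CH2-:3])=[CH:8]/[C:9](C)=[O:2].CO[C:4]#[C:6]C>>CO[C:4]1=[C:6](C)[CH2:3][N:1](C)[C@@H:8]1[C:9](C)=[O:2]`

Read from left to right, both reactions drawn here are of one class: each is a 1,3-dipolar cycloaddition of an azomethine ylide to an alkyne.

The ethyl member and the methoxy member differ at a single place, the group on C4 of the alkyne: an ethyl group in the ethyl member, a methoxy group bound through its oxygen in the methoxy member. C4 is itself a reacting atom that gains a bond, and the changed group sits directly on it. The other alkyne carbon, C6, carries a methyl group in both members. The partner is the same azomethine ylide in both. Its N1 bears a positive formal charge and a methyl group; it is bonded to the methylene carbon C3, which bears the negative formal charge, and double-bonded to C8, a carbon with one hydrogen and an acetyl group attached through C9. Two bonds form, C8-C4 and C3-C6, and none breaks; the triple bond C4-C6 drops to a double bond, and the double bond N1-C8 to a single bond. Each product is an uncharged five-membered ring of N1, C3, C6, C4 and C8, in which C8 is a stereocentre that keeps its acetyl group. The ethyl or methoxy group stands on the ring's double bond, adjacent to C8.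

Which barrier is the lower is said only for gaps over 1.0 kcal/mol; both kinds of energy rest on the geometries computed at B3LYP-D3(BJ)/def2-SVP, and the harmonic frequencies are computed there too; the level B3LYP-D3(BJ)/def2-SVP and the gas phase apply to every barrier here; the two barriers have the same kind of zero: the separated molecules; a zero-point-corrected energy holds the electronic energy and the zero-point energy of the harmonic vibrations.

The ethyl member's barrier stands at 5.7 kcal/mol and the methoxy member's at 3.7 kcal/mol in electronic energy: the methoxy member has the lower barrier, by 2.0 kcal/mol.

The barriers in the zero-point-corrected energy are 6.9 kcal/mol for the ethyl member and 4.8 kcal/mol for the methoxy member; between the two lies a gap of 2.1 kcal/mol, the methoxy member being the lower.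

The ethyl member's barrier moves by +1.2 kcal/mol from electronic energy to the zero-point-corrected energy, the methoxy member's by +1.1 kcal/mol: the gap (the methoxy member's barrier less the ethyl member's) goes from -2.0 kcal/mol to -2.1 kcal/mol and so moves by 0.1 kcal/mol.

With 32 pairs of 41 reactions of this class counted, the median size of a barrier's move is 1.1 kcal/mol, that of a gap's move 0.1 kcal/mol; 0.2 kcal/mol or less is the move of eight gaps in ten; of the 16 pairs with a called gap in electronic energy the order is the same in the zero-point-corrected energy for 16, the other way round for none and too close to call for none; this pair is one of those counted.

If a further pair of this class is in question, the gap in electronic energy stands for the gap in the zero-point-corrected energy, give or take 0.2 kcal/mol in eight cases of ten; a single barrier is another matter: its median move, 1.1 kcal/mol, is at least twice the gap's, 0.1 kcal/mol; these numbers leave aside how near the harmonic treatment comes to the truth.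

This pair's own move of the gap, 0.1 kcal/mol, lies within the 0.2 kcal/mol that covers eight cases of ten; the pair's order holds: the methoxy member has the lower barrier in electronic energy and in the zero-point-corrected energy.

How often such an estimate holds was counted on some computed cases of the class; for further cases it may hold less often.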